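The bonds to be made and broken stand in `[CH2:5]=[NH+:4][CH2-:1].C[Si](C)(C)[C:8]#[CH:3]>>C[Si](C)(C)[C:8]1=[CH:3][CH2:5][NH:4][CH2:1]1`: C5-C3 and C1-C8 form, C5-N4 drops to a single bond, and C3-C8, triple on the left, is double on the right. As drawn, from left to right, this step is a 1,3-dipolar cycloaddition of an azomethine ylide to an alkyne. The ylide `[CH2:5]=[NH+:4][CH2-:1]` is a chain of three heavy atoms in which N4, carrying one hydrogen and the formal positive charge, stands between C5 and C1. C1 carries the formal negative charge, and C5 and C1 each bear two hydrogens. Its partner, the terminal alkyne `C[Si](C)(C)[C:8]#[CH:3]`, has one hydrogen on C3 and the trimethylsilyl group on C8. The product `C[Si](C)(C)[C:8]1=[CH:3][CH2:5][NH:4][CH2:1]1` is a neutral five-membered ring with N4 as its one nitrogen, which bears one hydrogen and no formal charge. By reaction energy is meant the difference between the separate, relaxed molecules of the two sides; the energies are electronic, in the gas phase; one set of geometries, optimised at B3LYP-D3(BJ)/def2-SVP, serves both levels. The reaction energy of this step is -76.7 kcal/mol at B3LYP-D3(BJ)/def2-SVP, -70.9 kcal/mol at B3LYP-D3(BJ)/def2-TZVP; the shift is +5.8 kcal/mol. Within the class, over 482 counted steps, the shift has its median at +7.2 kcal/mol; +5.8 kcal/mol to +8.2 kcal/mol holds eight of ten; this step, one of those counted, lies at the lower end of that span. As to a further step of the class, add 7.2 kcal/mol to its reaction energy at B3LYP-D3(BJ)/def2-SVP to estimate the one at B3LYP-D3(BJ)/def2-TZVP, give or take 1.4 kcal/mol, as far as that span reaches from the median; what the margin covers is the shift's spread among the counted steps, not the error of either level. For this step the rule yields -76.7 kcal/mol plus 7.2 kcal/mol, that is -69.5 kcal/mol; the calculation at B3LYP-D3(BJ)/def2-TZVP has -70.9 kcal/mol; the difference, 1.4 kcal/mol, is inside the margin.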